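The bonds to make and break, by label, in `C[C:4](=O)[NH:6][CH:2](C)[OH:7]>>[H]/[N:6]=[CH:2]\C.C[C:4](=O)[OH:7]`: C4-O7 has to form, N6-C4 and C2-O7 have to break. By its class are meant the steps of two public data sets, computed anew, that share its pattern of bonds formed, broken and changed in order between the same elements. The reactant `C[C:4](=O)[NH:6][CH:2](C)[OH:7]` is an amide of acetic acid, a single molecule with no partner. C4 is the amide carbon: it carries a methyl group, a carbonyl oxygen and N6. N6 is the amide nitrogen, with one hydrogen, and it links C4 to C2. C2 is a saturated carbon with four different groups on it: N6, the hydroxyl oxygen O7, a methyl group and one hydrogen. O7 bears its own hydrogen and is bonded to C2 alone, so nitrogen and hydroxyl share one carbon, and C4 and O7 stand two atoms apart along the chain through N6 and C2. The carbonyl oxygen on C4 carries no label and keeps its double bond in the drawn product. As drawn, the hydrogens on N6, C2 and O7 each stay on their atoms. The step splits one molecule into two: O7 passes from C2 to C4, and N6 lets go of C4. At the saddle point the reacting atoms C2, N6, C4 and O7 form a ring of four atoms. New in the imine `[H]/[N:6]=[CH:2]\C`: C2-N6 rises to a double bond, and N6 keeps one hydrogen beside it. New in acetic acid `C[C:4](=O)[OH:7]`: C4 now bears the hydroxyl oxygen O7 in place of N6. Geometries from B3LYP-D3(BJ)/def2-SVP; on them electronic energies in the gas phase, barriers from the minimum at the reactant end of the path. From M06-2X/def2-TZVP to ωB97M-V/def2-TZVP this step's barrier goes from 69.3 kcal/mol to 65.7 kcal/mol: by -3.6 kcal/mol. The class's own record, 143 steps computed alike: a median move of -3.2 kcal/mol, eight of ten from -3.8 kcal/mol to -2.0 kcal/mol: this step lies inside that span. In eight of ten or more of these steps the class's median, added to the barrier at M06-2X/def2-TZVP, gave the barrier at ωB97M-V/def2-TZVP to within 1.2 kcal/mol: on a next step of the class computed alike allow for that much. For this step too the sum came within the allowance: 66.1 kcal/mol, 0.4 kcal/mol from its barrier at ωB97M-V/def2-TZVP; with nothing added the two barriers lie 3.6 kcal/mol apart; this step is itself among the 143 steps counted.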